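The forecaster thought at once of a ring that splits into two fragments. The ring in `CCO[C@H:8]1[O:9][O:3][O:6][CH2:5]1` has five members, three of them adjacent oxygens, and C8 carries the ethoxy group. As drawn, C5-C8 breaks and O3-O9 breaks, which leaves `C=[O+][O-]` and `CCOC=O`.

The forecaster reasoned that the ethoxy group would help the carbonyl group growing at C8. It reasoned that this help should ease the cleavage on that side of the ring and bring the barrier down. The forecaster judged the oxygen-oxygen bond to be weak and the carbon-carbon bond to be comparatively strong. It therefore expected both bonds to be clearly stretched at the saddle point, the oxygen-oxygen distance being the greater one. The forecaster argued that cleavage would be under way while neither fragment would yet be complete. It expected the energy of reaction to be small, and it concluded that the transition state would be central.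

What has to be known to test any of this? To begin with, whether the stationary point is a saddle point at all. The optimised structure has a single imaginary frequency of 414i cm-1.

How long are the two bonds before anything happens? The starting ring has C5-C8 measuring 1.56 Å at the reactant end of the path and O3-O9 measuring 1.45 Å.

How far has the carbon-carbon bond stretched at the top? The calculation finds C5-C8 measuring 1.79 Å at the transition state. On this distance, the forecast of 1.95 Å for C5-C8 came out 0.16 Å too long.

And the peroxide bond? The same geometry shows O3-O9 measuring 2.01 Å. The forecast of 2.15 Å for O3-O9 came out 0.14 Å too long, which counts as a hit.

A distance alone does not say how much bonding is left, and a second kind of quantity is needed for that. A word on definitions: the bond orders are of Wiberg's kind, in the IAO basis and the charges are IAO charges, at B3LYP-D3(BJ)/def2-SVP. The saddle point keeps a C5-C8 bond order of 0.62 at the transition state and an O3-O9 bond order of 0.40. What of the two bonds that stay in the fragments? They show a C5-O6 bond order of 1.13 and an O9-C8 bond order of 1.38.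

Do the charges move as the ring opens? O9 carries a charge of -0.22 e on O9 at the reactant end of the path and a charge of -0.35 e on O9 at the transition state. O3 carries a charge of -0.06 e on O3 at the reactant end of the path and a charge of -0.18 e on O3 at the transition state.

Which stretch carries the motion across the top? In the mode analysis, C5-C8 makes up 63% of the stretching of the two breaking bonds in the imaginary mode.

How high is the climb? An energy means something only once its convention is fixed: barriers are counted from the minimum at the reactant end of the path; unless something else is named they are given in electronic energy, in the gas phase, at ωB97M-V/def2-TZVP//B3LYP-D3(BJ)/def2-SVP. The other end of the path comes with a -12.2 kcal/mol reaction energy in electronic energy between the minima at the two ends of the path at ωB97M-V/def2-TZVP//B3LYP-D3(BJ)/def2-SVP in the gas phase. The ring opening costs a 22.1 kcal/mol barrier in electronic energy above the minimum at the reactant end of the path at ωB97M-V/def2-TZVP//B3LYP-D3(BJ)/def2-SVP in the gas phase. Set against this, the blind forecast of 19.0 kcal/mol for the barrier in electronic energy above the minimum at the reactant end of the path at ωB97M-V/def2-TZVP//B3LYP-D3(BJ)/def2-SVP in the gas phase came out 3.1 kcal/mol too low.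

One question remains: where along the change of bonding does the saddle point stand? For the separate bonds, C5-C8 has made 34% of its change in bond order at the transition state, and O3-O9 has made 58% of its change in bond order. Over both, the two breaking bonds have made 46% of their change in bond order on average. As to its place, the blind forecast that the transition state would be central holds: this is a central transition state. ωB97M-V/def2-TZVP puts the barriers of this class too high, and here B3LYP-D3(BJ)/def2-SVP happens to be the better guide: in the gas phase it gives this step an electronic barrier of 11.8 kcal/mol above the minimum at the reactant end of the path.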